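The drawing `[N-:4]=[N+:8]=[O:3].CC(C)OC[C:7]#[CH:2]>>CC(C)OC[c:7]1[o:3][n:8][n:4][cH:2]1` asks for two new bonds, O3-C7 and N4-C2, and for no bond to be broken outright.

The step drawn here, read from left to right, is a 1,3-dipolar cycloaddition of nitrous oxide to an alkyne.

One reactant, `[N-:4]=[N+:8]=[O:3]`, is a chain of three atoms: N4 at one end carries the formal minus charge, N8 in the middle carries the formal plus charge, and O3 stands at the other end. The other reactant, `CC(C)OC[C:7]#[CH:2]`, is isopropyl propargyl ether, a terminal alkyne. In it, C2 at the end of the triple bond bears a hydrogen, and C7 bears a methylene group, which links through the ether oxygen to the isopropyl group. The oxygen end O3 bonds to the carbon carrying this chain, and N4 bonds to the carbon carrying the hydrogen. The product, `CC(C)OC[c:7]1[o:3][n:8][n:4][cH:2]1`, is one molecule, an oxadiazole with a five-membered ring made of two carbons, two nitrogens and one oxygen. As drawn, O3-N8 drops to a single bond, and the triple bond C7-C2 becomes a ring double bond. The chain now hangs from the ring at C7. Both formal charges of the nitrous oxide are gone in the product.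

Each reaction energy is the difference between the separate, relaxed molecules of the two sides: what the product side has, less what the reactant side has; throughout this class two molecules become one; the geometries, the harmonic frequencies and the energies all come from one level, B3LYP-D3(BJ)/def2-SVP in the gas phase; each species counts as an ideal gas at 1 atm, 298.15 K; what is called the entropy term is minus the temperature times the change of entropy: plus where entropy is lost, minus where it is gained.

This step's reaction energy: -47.0 kcal/mol in electronic energy, -32.0 kcal/mol in free energy; the correction is +15.0 kcal/mol.

By itself the entropy term is +12.7 kcal/mol: of two molecules' translation and rotation only one molecule's is left in the product; beside the entropy term stands +2.3 kcal/mol of zero-point energy and thermal enthalpy.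

Whatever the class, over 30,148 computed steps in which two molecules become one, the largest with 28 non-hydrogen atoms, the median of the corrections is +18.1 kcal/mol and four in five fall between +16.0 kcal/mol and +19.8 kcal/mol; without a class to go by, the rule by the count of molecules gives the estimate: the electronic reaction energy plus 18.1 kcal/mol, with a margin of 2.1 kcal/mol. That margin comes from the classes counted, most of them cycloadditions, and does not hold for every class: many steps that join two molecules add only about 15 kcal/mol.

In this class by itself 119 steps are counted: a median correction of +15.0 kcal/mol, with four in five from +14.5 kcal/mol to +16.3 kcal/mol; this step lies inside that range.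

The class's rule gives a further step's reaction energy in free energy as its electronic reaction energy plus 15.0 kcal/mol, and its margin is 1.3 kcal/mol, and at least four in five of the counted corrections lie that near the median; what the margin covers is the correction's spread, not the error of a reaction energy.

Worked on this step, the rule by the count of molecules gives -28.9 kcal/mol; the calculation has -32.0 kcal/mol; the two lie 3.1 kcal/mol apart, outside the count's margin of 2.1 kcal/mol.

With the class's median, -47.0 kcal/mol plus 15.0 kcal/mol, the estimate for this step, -32.0 kcal/mol, meets the computed value to the tenth; of the two the class's rule lands nearer.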